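Read the step as drawn, `FC(F)[CH2:3][OH:6].COC(OC)/[CH:2]=[N:7]/C>>FC(F)[CH:3]=[O:6].COC(OC)[CH2:2][NH:7]C`: H3-C3 and O6-H6 have to break, H3-C2 and H6-N7 have to form. H3 goes from C3 to C2, and H6 goes from O6 to N7. C3-O6 rises to a double bond and C2-N7 drops to a single bond. C3 carries the difluoromethyl group, C2 carries the dimethoxymethyl group, and N7 carries a methyl group. The step drawn here, read from left to right, is an uncatalysed transfer of two hydrogens from an alcohol to an imine.

A sceptic asks what has to be known before one figure is quoted for this saddle point. How high is it? Does that height stay put when the kind of energy changes, or when the level changes? What does a continuum solvent do to it? Where does the step end?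

Before any height, the terms need fixing: the level is ωB97M-V/def2-TZVP//B3LYP-D3(BJ)/def2-SVP in the gas phase, the energies are given in electronic energy and a barrier is counted from the separated molecules, unless something else is named. The step then faces a 30.9 kcal/mol barrier at ωB97M-V/def2-TZVP//B3LYP-D3(BJ)/def2-SVP in the gas phase, in electronic energy, above the separated molecules.

What do the vibrations of the zero point do to that figure? The calculation has a 29.1 kcal/mol barrier at ωB97M-V/def2-TZVP//B3LYP-D3(BJ)/def2-SVP in the gas phase, in electronic energy with zero-point energy, above the separated molecules. The enthalpy of activation is the enthalpy difference between the transition state and the reactants, with zero-point and thermal energy included beside the electronic energy. Its value here is a 28.6 kcal/mol barrier at ωB97M-V/def2-TZVP//B3LYP-D3(BJ)/def2-SVP in the gas phase, in enthalpy, above the separated molecules.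

Free energy demands two further choices, the treatment of low modes and the standard state. The starting value is a 41.9 kcal/mol barrier at ωB97M-V/def2-TZVP//B3LYP-D3(BJ)/def2-SVP in the gas phase, in free energy (harmonic, 1 atm), above the separated molecules. Changing the low modes leads to a 42.8 kcal/mol barrier at ωB97M-V/def2-TZVP//B3LYP-D3(BJ)/def2-SVP in the gas phase, in free energy (low modes after Grimme, 1 atm), above the separated molecules. Changing the standard state instead leads to a 40.0 kcal/mol barrier at ωB97M-V/def2-TZVP//B3LYP-D3(BJ)/def2-SVP in the gas phase, in free energy (harmonic, 1 M), above the separated molecules. Making both changes leads to a 40.9 kcal/mol barrier at ωB97M-V/def2-TZVP//B3LYP-D3(BJ)/def2-SVP in the gas phase, in free energy (low modes after Grimme, 1 M), above the separated molecules.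

Is the height safe against the level, with the geometries left as they are? The barrier in electronic energy above the separated molecules in the gas phase, always with the saddle point and the minima on both sides as optimised at B3LYP-D3(BJ)/def2-SVP, comes to 18.6 kcal/mol at B3LYP-D3(BJ)/def2-SVP, 20.9 kcal/mol at B3LYP-D3(BJ)/6-31G(d), 26.1 kcal/mol at B3LYP-D3(BJ)/def2-TZVP, 28.1 kcal/mol at ωB97X-D/6-311+G(d,p) and 30.9 kcal/mol at ωB97M-V/def2-TZVP. First, in electronic energy in the gas phase, the change from B3LYP-D3(BJ)/def2-SVP to B3LYP-D3(BJ)/6-31G(d)//B3LYP-D3(BJ)/def2-SVP raises the barrier, counted from the separated molecules, by 2.3 kcal/mol. Next, in electronic energy in the gas phase, the change from B3LYP-D3(BJ)/def2-SVP to B3LYP-D3(BJ)/def2-TZVP//B3LYP-D3(BJ)/def2-SVP raises the barrier, counted from the separated molecules, by 7.5 kcal/mol. Changing the functional as well, in electronic energy in the gas phase, the change from B3LYP-D3(BJ)/def2-SVP to ωB97X-D/6-311+G(d,p)//B3LYP-D3(BJ)/def2-SVP raises the barrier, counted from the separated molecules, by 9.5 kcal/mol.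

Two solvents remain to ask about, each with two continuum models. To begin with, the barrier, counted from the separated molecules, rises by 1.6 kcal/mol on the way from the gas phase into a conductor-like polarizable continuum model of acetonitrile, at B3LYP-D3(BJ)/def2-SVP, in electronic energy. Next, the barrier, counted from the separated molecules, moves by 0.9 kcal/mol on the way from the gas phase into the SMD (solvation model based on density) continuum model of acetonitrile, at B3LYP-D3(BJ)/def2-SVP, in electronic energy: the two values count as about the same. Then, the barrier, counted from the separated molecules, moves by 1.0 kcal/mol on the way from the gas phase into a conductor-like polarizable continuum model of toluene, at B3LYP-D3(BJ)/def2-SVP, in electronic energy: the two values count as about the same. Lastly, the barrier, counted from the separated molecules, moves by 0.4 kcal/mol on the way from the gas phase into the SMD (solvation model based on density) continuum model of toluene, at B3LYP-D3(BJ)/def2-SVP, in electronic energy: the two values count as about the same.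

Where does the path end? The step has an 8.6 kcal/mol reaction energy at B3LYP-D3(BJ)/def2-SVP in the gas phase, in electronic energy, between the minima at the two ends of the path. It also has a 9.0 kcal/mol reaction energy at ωB97M-V/def2-TZVP//B3LYP-D3(BJ)/def2-SVP in the gas phase, in electronic energy, between the minima at the two ends of the path.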